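In `C[c:7]1[n:6][cH:11][cH:10][n:1][n:3]1` the ring has six atoms, three of them nitrogen. C7 carries a methyl group and stands between N3 and N6, while C10 carries a hydrogen and stands between N1 and C11. N3 and N1 are bonded to each other, and C11 also carries a hydrogen. In `COC(OC)[CH:8]=[CH2:9]` the double bond joins C8 and C9: C8 bears a carbon with two methoxy groups, and C9 is a methylene end. These two partners give `COC(OC)[C@@H:8]1[C@:7]2(C)[N:6]=[CH:11][C@@H:10]([N:1]=[N:3]2)[CH2:9]1`.

The step drawn here, read from left to right, is a Diels-Alder reaction of an azine with an alkene.

Reading the product against the partners, C7-C8 and C10-C9 are the two new bonds. C7 and C10 lie opposite each other in the ring, and in the product they are bridgeheads joined by three bridges of two atoms each: N3 and N1, N6 and C11, C8 and C9. C8-C9 drops to a single bond, and so do C7-N3, C7-N6, N1-C10 and C11-C10, while N3-N1 and N6-C11 each rise to a double bond. The methyl group on C7 and the carbon with its two methoxy groups on C8 end up on neighbouring atoms.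

For what comes next, barriers are counted from the complex of the two partners; unless something else is named they are given in electronic energy, in the gas phase, at B3LYP-D3(BJ)/def2-SVP. Likewise, bond orders are Wiberg bond orders in the IAO basis and charges are IAO charges. Along the path the bonds change in one stage.

Which distances separate C7 from C8 and C10 from C9 near the start of the stretch in which these bonds change? 2% into the stretch of the path in which the bonds change, the electronic energy at B3LYP-D3(BJ)/def2-SVP in the gas phase stands at 10.0 kcal/mol above the complex of the two partners; C7-C8 is 2.66 Å long (bond order 0.05), C10-C9 is 2.60 Å long (0.06).

Where does the transition state lie? The transition state lies at 52% of the stretch of the path in which the bonds change. The atoms to watch there are again C7, C8, C10 and C9. 52% into the stretch of the path in which the bonds change, the electronic energy at B3LYP-D3(BJ)/def2-SVP in the gas phase stands at 22.6 kcal/mol above the complex of the two partners; C7-C8 is 2.22 Å long (bond order 0.36), C10-C9 is 2.06 Å long (0.44).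

How far have the two forming bonds come at the transition state? The two forming bonds have made 42% of their change in bond order at the transition state, on average: by that measure (under 40% early, over 60% late) it is central; where it lies on the way, in per cent of the stretch, is another measure.

How high is the barrier to reach this transition state? The calculation gives a barrier of 22.6 kcal/mol in electronic energy above the complex of the two partners at B3LYP-D3(BJ)/def2-SVP in the gas phase, beside a barrier of 24.4 kcal/mol in electronic energy above the complex of the two partners at ωB97M-V/def2-TZVP//B3LYP-D3(BJ)/def2-SVP in the gas phase.

The point at 52% of the stretch of the path in which the bonds change is not the path's end: its energy stands 32.0 kcal/mol above the minimum at the product end of the path. The step as drawn carries a -9.4 kcal/mol reaction energy in electronic energy between the minima at the two ends of the path at B3LYP-D3(BJ)/def2-SVP in the gas phase. For steps of this kind the more reliable ωB97M-V/def2-TZVP puts the reaction energy about 6 kcal/mol lower than B3LYP-D3(BJ)/def2-SVP does, which would make it about -15 kcal/mol for this step.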